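How high is the barrier for this amine and this chlorinated ring, and how close did a forecast from the structures alone come?

Let us begin with what the forecaster could see: the reaction `C1(=NN(C(C)=O)[C@@H](c2n(C)c(n[c:4]2[Cl:2])CCCC)C1)c1ccc(cc1)[N+]([O-])=O.C(C)C[NH2:1]>>c1(n(C)c([C@@H]2N(N=C(C2)c2ccc([N+]([O-])=O)cc2)C(=O)C)[c:4](n1)[NH2+:1]CCC)CCCC.[Cl-:2]`, the bonds that change, the level, the medium and what was asked. It saw no number of the calculation, neither an energy nor a length. C4-N1 forms and C4-Cl2 breaks. The change drawn is an attack by a neutral amine at a heteroaryl carbon that carries chlorine. On the reactant side both molecules are neutral. On the product side N1 bears a positive formal charge and chloride stands apart as the counterion.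

The forecaster reasoned that this step would separate charge in the gas phase. It thought that only the attraction of the two charges and a weak contact from the nitrogen-bound hydrogens to the departing chloride would offset that cost. It judged the ring to be a poor electrophile because the methylated ring nitrogen should donate into it. It reasoned that attack at C4 would push negative charge mainly onto the neighbouring carbon, so a stable addition intermediate should be unlikely. The forecaster assumed that the nitrophenyl group was too remote to offer much help. It reasoned that joining two molecules would add an entropy cost to the electronic barrier. For the geometry it expected a late transition state because the step should be uphill. The forecaster pictured N1 nearly bonded to C4 and C4-Cl2 strongly stretched.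

Now to the calculation. Gas-phase free energy (298 K and 1 atm, low modes treated after Grimme) is meant, measured from the isolated molecules. The source of both geometries and energies is the neural network potential OrbMol v2.

The climb comes out as a 46.4 kcal/mol barrier. The blind guess of 52.0 kcal/mol for the barrier proved 5.6 kcal/mol too high. The barrier is that of one initial conformer.

What does the saddle point look like? GFN2-xTB provided the Wiberg bond orders and the charges. In this structure the calculation returns a bond order of 0.53 for C4-N1 in the transition structure beside a bond order of 0.73 for C4-Cl2. Between the two molecules, the propylamine has given up electron density at the transition state, and the substrate has taken up electron density at the saddle point.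

Next, the lengths of the new bond. The computed saddle point shows C4-N1 at 1.77 Å in the transition state. The forecast of 1.62 Å for C4-N1 lay 0.15 Å too short. In the product the calculation gives a C4-N1 distance of 1.44 Å at the path's end.

Then the carbon-chlorine bond. The reactant has a C4-Cl2 distance of 1.72 Å at the path's reactant end, and the saddle point has C4-Cl2 of length 1.95 Å at the transition state. The forecast of 2.40 Å for C4-Cl2 ended up 0.45 Å too long. The potential mimics ωB97M-V in def2-TZVPD. The energy of the saddle point was lowered by three tenths of a kcal/mol, to match DFT on steps of this kind.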